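`[RhH2+:6]<-1<-2(<-[CH2:5]=[CH:4]2CCc2c(O)nc(Nc3cc4CCCc4cc3)nc2O)(<-[OH]C)<-[P:2](CC[P:3]1(C(C)C)C(C)C)(C(C)C)C(C)C>>[RhH+:6]<-1([C@H:4]([CH3:5])CCc2c(O)nc(nc2O)Nc2cc3c(CCC3)cc2)(<-[P:2](C(C)C)(C(C)C)CC[P:3]1(C(C)C)C(C)C)<-[OH]C`

A benzene ring fused to a saturated carbocycle carries an amino link to a pyrimidine ring, and hydroxyl groups flank the carbon chain on that ring. The chain runs through methylene groups to C4, whose double bond to C5 lies side-on against Rh6. Rh6 also carries H6 and another hydride. The ligands on Rh6 at the start include bis(diisopropylphosphino)ethane and methanol. The step is a hydride shift from a cationic rhodium dihydride to the end carbon of a bound alkene. C5-H6 forms while Rh6-H6 and Rh6-C5 turn into an agostic contact. Both energies and geometries were produced by OrbMol v2, a neural network potential. At the start the alkene is already lined up with the bond from Rh6 to H6. One arrangement of the ligands was computed.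

Working from the drawing, the type of step and a note on the start, and from no number, the forecaster took the metal for a trivalent, electron-poor cationic centre that held a polarised alkene fairly weakly, and counted this, the ready alignment and the small, nondirectional orbital on H6 as signs of a low barrier. The forecaster saw the hydride going to C5 and the metal sliding onto C4, which left a secondary alkyl beside the isopropyl groups on P2 and P3, and judged that this crowding added somewhat to the barrier. The long chain with its heteroaromatic ring seemed a further demand on space, though one that could swing away from the metal. The strong donor diphosphine was thought to enrich the hydride and support the metal as the alkene's donation faded, while the remaining hydride kept the metal-ligand bonds labile and the weakly held methanol left room for the geometry to change. An agostic contact in the product alkyl looked like further help. On these grounds the forecaster settled on a modest barrier and a fairly early to middling saddle point, with the hydrogen still bonded to the metal as C5 closed in.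

Rh6-H6 is 1.57 Å at the start, 1.62 Å at the transition state and 1.83 Å at the end. The forecast of 1.68 Å for Rh6-H6 at the transition state ended up 0.06 Å too long. Rh6-C5 passes from 2.26 Å through 2.23 Å in the transition structure to 2.30 Å. C4-C5 runs from 1.37 Å at the start to 1.42 Å in the transition structure and to 1.49 Å at the end. Rh6-C4 runs from 2.14 Å in the transition state to 2.06 Å at the end. Rh6-P3 runs from 2.40 Å through 2.34 Å at the saddle point to 2.25 Å. Rh6-P2 runs from 2.28 Å at the start to 2.33 Å at the saddle and to 2.38 Å at the end. At the saddle point the angle C4-Rh6-H6 comes to about 80°; it is about 100° at the start and 70° at the end. C5-H6 is 1.20 Å at the end. The saddle-point length of C5-H6 is left out, as the method fixes it less well. At the end H6 and C5 are held by Rh6 in an agostic contact, which the drawing does not show.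

OrbMol v2 aims to copy ωB97M-V/def2-TZVPD, and a small network trained at this level on like steps corrected its electronic energies. The system is a singly charged cation, taken without a counterion. Barriers count from the starting minimum, in gas-phase electronic energy. The step takes a climb of 4.1 kcal/mol to the saddle point. The barrier comes from one initial conformer. The forecast of 8.5 kcal/mol for the barrier ended up 4.4 kcal/mol too high. Zero-point energy is left out of the electronic energies, while a hydrogen moves in this step. The end minus the start is -0.4 kcal/mol, too little to call one the lower.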